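Which bonds have to change in `C[N+:8](=[CH2:3])[N-:7]C(=O)C(F)(F)F.Cl[C:4]#[CH:1]>>C[N:8]1[CH2:3][C:4](Cl)=[CH:1][N:7]1C(=O)C(F)(F)F`, and how high is the barrier on the way to the product?

Start with the bonds that have to be made: C3-C4 forms and N7-C1 forms. No bond breaks outright. Two bonds that are already there change as drawn: C3-N8 drops to a single bond, and C4-C1 drops from a triple to a double bond.

Now read the labels on the reactants. One reactant holds a chain of three atoms, C3, N8 and N7. C3 is a methylene end, doubly bonded to N8. N8 carries a methyl group and a formal positive charge. N7 is singly bonded to N8, and it carries a formal negative charge and the trifluoroacetyl group. The other reactant is a terminal alkyne: C4 bears the chlorine, C1 bears the hydrogen, and a triple bond joins them.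

The two ends of the chain, C3 and N7, each meet one end of the alkyne. C3 meets C4, the carbon with the chlorine, and N7 meets C1, the carbon with the hydrogen. Now walk round the product: N8, C3, C4, C1, N7, and back to N8 across the nitrogen-nitrogen bond, which is drawn single on both sides. That makes a five-membered ring. The chlorine stays on C4 and the hydrogen stays on C1, and these two carbons now share the one double bond of the ring. C3 has become a methylene group between N8 and C4. The product as drawn carries no formal charges at all.

That leaves the height of the saddle point linking these structures.

Each number in a solvent rests on single points at the gas-phase geometries, in electronic energy at B3LYP-D3(BJ)/def2-SVP, and is set against the gas phase; the barrier is counted from the complex of the two partners; up to 0.5 kcal/mol counts as about the same.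

The calculation arrives at a barrier of 10.9 kcal/mol in the gas phase.

In the conductor-like model acetonitrile raises the barrier by 2.4 kcal/mol and toluene raises it by 1.3 kcal/mol.

N8 keeps its methyl group from reactant to product.

In SMD acetonitrile raises the barrier by 1.8 kcal/mol and toluene raises it by 0.5 kcal/mol: the second counts as about the same as in the gas phase.

N7 keeps its trifluoroacetyl group from reactant to product.

Between the conductor-like model and SMD the barrier differs most for toluene: by 0.8 kcal/mol, SMD's being the lower.

The charges are IAO charges.

The labelled atoms are the methylene carbon C3, the chlorine-bearing carbon C4, the hydrogen-bearing carbon C1 and the nitrogens N7 and N8; at them C3-C4 and N7-C1 form, C3-N8 drops to a single bond, and C4-C1 drops from a triple to a double bond.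

Signs aside, the labelled atoms bear 0.19 e less charge at the transition state than at the reactant end of the path.

In every 100 steps computed alike whose labelled atoms bear over 0.10 e less charge, signs aside, at the transition state, acetonitrile in the conductor-like model lowers the barrier in 31, raises it in 34 and leaves it about the same in 35: this step belongs to the 34 with the higher barrier; in SMD acetonitrile raises this step's barrier.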